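`C[Si](C)(C)O[C:5](C)(C)[C:4](=O)[N:1]=[N+:6]=[N-:7]>>C[Si](C)(C)O[C:5](C)(C)[N:1]=[C:4]=O.[N:6]#[N:7]`

`C[C:5](C)(CC#N)[C:4](=O)[N:1]=[N+:6]=[N-:7]>>C[C:5](C)(CC#N)[N:1]=[C:4]=O.[N:6]#[N:7]`

Taken from left to right as drawn, the one reaction is a Curtius rearrangement and so is the other.

The single change between the two structures lies on C5: the trimethylsiloxy member carries a trimethylsiloxy group there, joined through its oxygen atom, and the cyanomethyl member carries a cyanomethyl group, joined through its methylene carbon. The left-hand side of each reaction holds one molecule, an acyl azide in which C5 is bonded to the carbonyl carbon C4 and C4 is bonded to N1, the atom of the azide unit N1, N6, N7 that is attached to carbon. The right-hand side of each reaction holds two molecules: an isocyanate, in which N1 is bonded to both C5 and C4, and molecular nitrogen, made up of N6 and N7. The bond changes are the same in both members. The right-hand side has the C5-N1 bond, which the left-hand side lacks, while C5-C4 and N1-N6 are gone. C4-N1 rises to a double bond, and N6-N7 rises to a triple bond. On both sides of both reactions, the varied group stands directly on C5, an atom whose bonds change. Its silicon atom in the trimethylsiloxy member and its cyano carbon in the cyanomethyl member lie two bonds from C5.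

Right-hand side less left-hand side, taken between the separate, relaxed molecules of the two sides: that is either member's reaction energy; the four reaction energies are computed at B3LYP-D3(BJ)/def2-SVP for the gas phase; the same structures, optimised at B3LYP-D3(BJ)/def2-SVP, are used for both kinds of energy, and the harmonic frequencies come from that level; two reaction energies within 1.0 kcal/mol of each other are too close to call; otherwise the more negative one is named as the lower; in the zero-point-corrected energy each molecule's electronic energy is raised by the zero-point energy of its harmonic vibrations.

The trimethylsiloxy member has a reaction energy of -48.6 kcal/mol in electronic energy, the cyanomethyl member one of -45.4 kcal/mol; the trimethylsiloxy member's reaction energy is the lower of the two, by 3.2 kcal/mol.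

Taken in the zero-point-corrected energy, the reaction energy is -51.2 kcal/mol in the trimethylsiloxy member's case and -48.0 kcal/mol in the cyanomethyl member's; the trimethylsiloxy member's reaction energy is the lower of the two, by 3.2 kcal/mol.

Subtracting the trimethylsiloxy member's reaction energy from the cyanomethyl member's gives the energy of a formal exchange: the cyanomethyl member's reaction forwards, the trimethylsiloxy member's backwards.

The shifts from electronic energy to the zero-point-corrected energy are -2.6 kcal/mol (the trimethylsiloxy member) and -2.6 kcal/mol (the cyanomethyl member); the difference is +3.2 kcal/mol both times: unchanged to the tenth.

For this class the count runs over 297 pairs, which draw on 203 reactions: by size, reaction energies shift by 2.6 kcal/mol in the median and differences change by 0.1 kcal/mol; eight in ten differences change by no more than 0.2 kcal/mol; a lower member is named in electronic energy in 148 pairs; in the zero-point-corrected energy that member stays lower in 138, gives way in none, and the call is too close in 10; this pair was itself counted.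

For one more pair from the class, the difference in electronic energy is kept as the estimate in the zero-point-corrected energy, with 0.2 kcal/mol either way covering eight cases out of ten; the lower member stays the lower in 138 of 148 pairs that can be ranked; single reaction energies are shifted at least twice as much, 2.6 kcal/mol against 0.1 kcal/mol in the median; the counts compare one setting with the other and give no verdict on the harmonic treatment.

The rule holds exactly here: the difference is the same to the tenth at both settings; and the trimethylsiloxy member keeps the lower reaction energy from electronic energy to the zero-point-corrected energy.

How often such an estimate holds was counted on some computed cases of the class; for further cases it may hold less often.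

On the same geometries the more reliable ωB97M-V/def2-TZVP gives electronic reaction energies of -58.6 kcal/mol for the trimethylsiloxy member and -54.5 kcal/mol for the cyanomethyl member.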